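A: Both reactants are drawn with the same five-membered ring, `COC(=O)C[C:1]1=[C:2](Cl)[C:5](=[O:7])[C:6](=[O:10])[O:8]1` and `[O:10]=[C:6]1[O:8][C:1](c2ccc(F)cc2)=[C:2](Cl)[C:5]1=[O:7]`. Going round it we meet C1, C2, C5, C6 and O8, with chlorine on C2 and carbonyl oxygens O7 on C5 and O10 on C6. The group that varies stands on C1: a (methoxycarbonyl)methyl in one member, a 4-fluorophenyl in the other.

B: Is C1 a reacting atom?

A: Yes. The (methoxycarbonyl)methyl member runs as `COC(=O)C[C:1]1=[C:2](Cl)[C:5](=[O:7])[C:6](=[O:10])[O:8]1>>COC(=O)C[C:1]([C:2](Cl)=[C:5]=[O:7])=[O:8].[C-:6]#[O+:10]`. In both members O8-C6 and C6-C5 break, and C6 leaves with O10 as carbon monoxide. O8-C1 rises to a double bond, C5-C2 rises to a double bond, C6-O10 rises to a triple bond, and C2-C1 drops to a single bond. The change therefore sits directly on a reacting atom, next to O8 and C2.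

B: What would one expect from the structures alone?

A: The forecaster reasoned that positive character should build at C1 in the transition state. It thought the flat 4-fluorophenyl ring would stabilise that electron-poor, delocalized region better than it stabilises the reactant. It expected the (methoxycarbonyl)methyl group to offer no conjugation through its saturated carbon and only a weak inductive pull on C1. The forecaster concluded that the 4-fluorophenyl member would have the lower barrier, and it guessed a size for the gap.

B: What follows is electronic energy at ωB97M-V/def2-TZVP on geometries from B3LYP-D3(BJ)/def2-SVP in the gas phase wherever nothing else is named, with each barrier counted from the reactant at its lowest located minimum. For the direction, the blind forecast that the 4-fluorophenyl member would have the lower barrier does not hold: the barrier in electronic energy above the reactant at its lowest located minimum at ωB97M-V/def2-TZVP//B3LYP-D3(BJ)/def2-SVP in the gas phase for the 4-fluorophenyl member, 33.0 kcal/mol, is higher than that for the (methoxycarbonyl)methyl member, 29.4 kcal/mol. The blind forecast of 2.0 kcal/mol for the gap by which the 4-fluorophenyl member would lie below the other, both barriers taken in electronic energy above the reactant at its lowest located minimum at ωB97M-V/def2-TZVP//B3LYP-D3(BJ)/def2-SVP in the gas phase, came out 5.6 kcal/mol too large.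

A: Member against member, the barrier in electronic energy above the reactant at its lowest located minimum at ωB97M-V/def2-TZVP//B3LYP-D3(BJ)/def2-SVP in the gas phase of the (methoxycarbonyl)methyl member lies 3.6 kcal/mol below that of the 4-fluorophenyl member.

B: O8 is bonded to C1, where the group stands, and O8-C6 is one of the two breaking bonds. How does it compare with C6-C5 at each transition state?

A: Bond orders are Wiberg bond orders in the IAO basis, at B3LYP-D3(BJ)/def2-SVP. O8-C6 is further along than C6-C5 at the transition state of the (methoxycarbonyl)methyl member. At the transition state of the 4-fluorophenyl member, C6-C5 is less advanced than O8-C6.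

B: And the lengths, the extent of the change, and how evenly the two bonds go?

A: The two members are about the same in the O8-C6 distance, the C6-C5 distance, the mean share of their change in bond order that the two breaking bonds have made and the synchronicity, all at the transition state. The transition state is late in both members.

B: Where does the step end, once the ketene and carbon monoxide have separated?

A: With the two molecules apart, the reaction energy in electronic energy between the separate, relaxed molecules of the two sides at ωB97M-V/def2-TZVP//B3LYP-D3(BJ)/def2-SVP in the gas phase for the 4-fluorophenyl member, 20.5 kcal/mol, is higher than that for the (methoxycarbonyl)methyl member, 17.7 kcal/mol.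

B: And the barriers on the level that supplied the geometries?

A: For those, the barrier in electronic energy above the reactant at its lowest located minimum at B3LYP-D3(BJ)/def2-SVP in the gas phase for the (methoxycarbonyl)methyl member, 29.3 kcal/mol, is lower than that for the 4-fluorophenyl member, 35.4 kcal/mol.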